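Study notes on one step, forecast first and calculation after. The forecaster could see the two structures, the bonds that change, the level, the medium and what was asked. It could see no number of the calculation: no energy, no length, no orbital. The step as drawn: `[CH2:5]=[N+:6]=[N-:7].C[C:2]#[C:4]C1CCC1>>C[C:2]1=[C:4](C2CCC2)[CH2:5][N:6]=[N:7]1`. As drawn, from left to right, this step is a 1,3-dipolar cycloaddition of a diazo compound to an alkyne. Partner A is `[CH2:5]=[N+:6]=[N-:7]`, which bears C5, N6 and N7, and partner B is `C[C:2]#[C:4]C1CCC1`, which bears C2 and C4.

Reading the drawing: C2 carries a methyl group, C4 carries the cyclobutyl ring, and the triple bond joins the two. C5-C4 and N7-C2 form, and C5-N6 drops to a single bond. The product is a five-membered ring with N6 and N7 side by side and a double bond between C2 and C4.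

Now the forecast, barrier first. The forecaster reasoned that the methyl group and the cyclobutyl ring would be weak electron donors. It argued that they would raise the barrier above that of an unsubstituted or electron-poor alkyne. The forecaster judged that the alkyne had no acceptor group to pull density from the carbon end of the dipole. The forecaster concluded that the barrier should reflect those two alkyl groups and the missing activation.

For the lengths, the forecaster reasoned that the carbon end of the dipole would run ahead of the nitrogen end. It expected C5-C4 to be shorter than N7-C2 at the transition state, even with the cyclobutyl ring on C4.

For the look of the transition state, the forecaster reasoned that turning two pi bonds into two sigma bonds would make the step strongly exothermic. It thought that this would push the transition state toward the reactant side. Both forming bonds should then stay long, and the transition state should be early.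

The energies come next, and one convention covers them: what follows is electronic energy with zero-point energy at ωB97M-V/def2-TZVP on geometries from B3LYP-D3(BJ)/def2-SVP in the gas phase, with each barrier counted from the separated molecules, wherever nothing else is named. Between the two ends of the step lies a reaction energy of -50.7 kcal/mol between the separate, relaxed molecules of the two sides, in electronic energy with zero-point energy at ωB97M-V/def2-TZVP//B3LYP-D3(BJ)/def2-SVP in the gas phase. The path runs in one stage, and the transition state has a single imaginary frequency of 454i cm-1. The climb to it comes out as a barrier of 20.4 kcal/mol above the separated molecules, in electronic energy with zero-point energy at ωB97M-V/def2-TZVP//B3LYP-D3(BJ)/def2-SVP in the gas phase. The blind forecast of 19.0 kcal/mol for the barrier in electronic energy with zero-point energy above the separated molecules at ωB97M-V/def2-TZVP//B3LYP-D3(BJ)/def2-SVP in the gas phase was 1.4 kcal/mol too low, which counts as a hit.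

Now the geometry. The transition state has C5-C4 measuring 2.25 Å at the transition state. The forecast of 2.22 Å for C5-C4 was 0.03 Å too short, which counts as a hit. The path ends with C5-C4 measuring 1.50 Å at the product end of the path. The counterpart at the transition state is N7-C2 measuring 2.34 Å at the transition state. The forecast of 2.38 Å for N7-C2 was 0.04 Å too long, which counts as a hit. The path ends with N7-C2 measuring 1.44 Å at the product end of the path.

Then the frontier orbitals of the two partners. Partner A offers the HOMO of partner A at -6.1 eV at B3LYP-D3(BJ)/def2-SVP and the LUMO of partner A at -1.4 eV at B3LYP-D3(BJ)/def2-SVP. Partner B offers the HOMO of partner B at -6.7 eV at B3LYP-D3(BJ)/def2-SVP and the LUMO of partner B at 1.2 eV at B3LYP-D3(BJ)/def2-SVP. The gap from the HOMO of partner A to the LUMO of partner B at B3LYP-D3(BJ)/def2-SVP, 7.4 eV, is larger than the gap from the HOMO of partner B to the LUMO of partner A at B3LYP-D3(BJ)/def2-SVP, 5.3 eV.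

One more convention: the charges are IAO charges and the bond orders are of Wiberg's kind, in the IAO basis, at B3LYP-D3(BJ)/def2-SVP. Charges go atom by atom, reactant end beside transition state. The carbon end of partner A shows a charge of -0.42 e on C5 at the reactant end of the path and a charge of -0.29 e on C5 at the transition state. The terminal nitrogen shows a charge of -0.15 e on N7 at the reactant end of the path and a charge of -0.11 e on N7 at the transition state. On partner B, the ring-bearing alkyne carbon shows a charge of -0.08 e on C4 at the reactant end of the path and a charge of -0.09 e on C4 at the transition state. The methyl-bearing alkyne carbon shows a charge of -0.06 e on C2 at the reactant end of the path and a charge of -0.08 e on C2 at the transition state.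

Back to the imaginary mode for a moment. Of the stretching of the two forming bonds in the imaginary mode, C5-C4 makes up 64%, and of the stretching of the two forming bonds in the imaginary mode, N7-C2 makes up 36%.

Last come the bond orders. The transition state has C5-C4 with a bond order of 0.31 at the transition state and N7-C2 with a bond order of 0.25. Inside the partners, it has C5-N6 with a bond order of 1.32, C4-C2 with a bond order of 2.49 and N6-N7 with a bond order of 2.29. C5-C4 stands at 30% of its change in bond order, and N7-C2 stands at 23% of its change in bond order. The two forming bonds have made 26% of their change in bond order on average. The blind forecast that the transition state would be early holds: this is an early transition state.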